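Exam question: in the step `N=[S@]1(=O)CC[C@@]2(CC1)c1c(ccc(N(C[CH:7]=[CH2:5])C(=O)c3cccnc3)[c:4]1)N(S(=O)(=O)c1ccc(F)cc1)[C@H]2C1CC1>>N=[S@]1(=O)CC[C@@]2(CC1)c1c(ccc3[c:4]1[CH2:5][CH:7]CN3C(=O)c1cccnc1)N(S(=O)(=O)c1ccc(F)cc1)[C@H]2C1CC1`, which bonds change, how long are they at the saddle point, and how large is the barrier?

C5-C4 has to form, and nothing breaks in the drawn structures. C5-C7 drops to a single bond. C4 is the radical carbon of the aryl ring and C5 is the terminal methylene of the allyl group. C7 is the inner alkene carbon, and in the product the unpaired electron stands on C7. The drawing shows an attack of an aryl radical on an allyl group that closes a six-membered ring. Two ring carbons flank C4: one bears the amide nitrogen, the other the spiro carbon. The amide nitrogen carries the allyl group and a pyridine carbonyl group, and this nitrogen ties the alkene to the ring carbon next to C4.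

How far apart are C5 and C4 at the saddle point, and how long is C5-C7 there? The alkene of the allyl group has C5-C7 at 1.33 Å at the path's reactant end. Between the reacting carbons the calculation gives C5-C4 measuring 2.34 Å at the saddle and C5-C7 at 1.35 Å at the saddle point. The closed ring has C5-C4 of length 1.52 Å at the path's end and C5-C7 at 1.49 Å at the end of the path.

How high is the barrier to this closure, and where does the step stand in energy? OrbMol v2 (a neural network potential) gave the geometries and energies. For the energies, barriers start from the minimum at the start of the path, as gas-phase free energy (low modes treated after Grimme, 1 atm and 298 K). The closure comes with a 3.3 kcal/mol barrier. The step as a whole shows a -33.1 kcal/mol reaction energy, between the minima at either end. The path was traced from a single initial conformer. The potential imitates ωB97M-V with def2-TZVPD.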